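The forecaster could see the structures and the bonds that change, and it could see no energy and no distance from the calculation. The reaction as drawn is `[H]/N=[CH:7]/[C:5](O)=[CH:6]\[NH:4]C>>[H]/N=[CH:7]/[NH:4]C.O[C:5]#[CH:6]`.

N4 carries a methyl group and is bonded to C6. C6 is doubly bonded to C5, which bears the hydroxy group and is also joined to C7, the carbon of the imine. N4-C7 forms, C5-C7 breaks and N4-C6 breaks, and the C5-C6 double bond of the reactant is a triple bond in the alkyne product. The reacting atoms N4, C6, C5 and C7 make up a ring of four atoms at the transition state.

How high should the barrier be? The forecaster pictured the lone pair of N4 reaching across to the imine carbon C7. It reasoned that the imine should be a reasonable acceptor for that lone pair. The forecaster reasoned that making an alkyne from a conjugated alkene inside a four-membered transition state would cost a great deal of energy.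

What should the transition state look like? The forecaster expected the attack of N4 on C7 to be well along because lone-pair donation was the easy part. It reasoned that C5-C7 would let go only as the alkyne formed. The forecaster concluded that the transition state should lie roughly midway between reactant and products.

Now the energy. All energies here share one convention: barriers are counted from the minimum at the reactant end of the path; unless something else is named they are given in electronic energy, in the gas phase, at ωB97M-V/def2-TZVP//B3LYP-D3(BJ)/def2-SVP. In the calculation, with the saddle point and the minima on both sides kept as optimised at B3LYP-D3(BJ)/def2-SVP, the barrier in electronic energy above the minimum at the reactant end of the path in the gas phase comes to 94.6 kcal/mol at B3LYP-D3(BJ)/def2-SVP, 97.5 kcal/mol at M06-2X/def2-TZVP and 95.1 kcal/mol at ωB97M-V/def2-TZVP. The blind forecast of 50.0 kcal/mol for the barrier in electronic energy above the minimum at the reactant end of the path at ωB97M-V/def2-TZVP//B3LYP-D3(BJ)/def2-SVP in the gas phase came out 45.1 kcal/mol too low. The same path carries a 24.1 kcal/mol reaction energy in electronic energy between the minima at the two ends of the path at ωB97M-V/def2-TZVP//B3LYP-D3(BJ)/def2-SVP in the gas phase.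

How close does N4 come to C7? The calculation has N4-C7 measuring 1.34 Å at the product end of the path, and the optimised saddle point has N4-C7 measuring 1.49 Å at the transition state. The forecast of 1.75 Å for N4-C7 came out 0.26 Å too long.

What happens to the bond between C5 and C7? The optimised reactant has C5-C7 measuring 1.45 Å at the reactant end of the path, and the saddle point has C5-C7 measuring 1.67 Å at the transition state. The forecast of 2.05 Å for C5-C7 came out 0.38 Å too long. The third bond to form or break is N4-C6, with N4-C6 measuring 1.38 Å at the reactant end of the path and N4-C6 measuring 2.19 Å at the transition state.

How far has the whole change come at the saddle point? The bond orders are of Wiberg's kind, in the IAO basis and the charges are IAO charges, at B3LYP-D3(BJ)/def2-SVP. The saddle point shows a bond order of 0.91 for N4-C7 at the transition state, a bond order of 0.67 for C5-C7 and a bond order of 0.35 for N4-C6. The bond between the two alkyne carbons shows a bond order of 1.97 for C5-C6. N4-C7 stands at 68% of its change in bond order, while C5-C7 stands at 40% of its change in bond order. N4-C6 stands at 71% of its change in bond order. On average the three forming and breaking bonds stand at 60% of their change in bond order. The blind forecast that the transition state would be central holds: the transition state is central.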